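How far along its path does the saddle point of this step lie, and where does that stand among the steps of its class?

At the reactant end of the path, before any bond has started to change, the molecule is `C[Si](C)(C)[C:7]1=[N:5][C@H:6](C)[CH2:3]1`. The other end of the path is `C[Si](C)(C)[C:7](=[CH2:3])/[N:5]=[CH:6]\C`. As drawn, from left to right, this step is a four-electron ring opening of a 1-azetine.

The reactant holds a four-membered ring, and going round it one meets C7, N5, C6 and C3. C7 and N5 are joined by a double bond. The ring bonds N5-C6, C3-C6 and C3-C7 are drawn single.

Now the groups on these atoms. C7 carries a trimethylsilyl group, bonded through silicon, and has no hydrogen. N5 carries neither hydrogen nor any group; its two neighbours are C7 and C6. C6 carries a methyl group and one hydrogen, and it is a stereocentre as drawn. C3 is a methylene carbon with two hydrogens and no other group. The bond that breaks therefore has a methyl group on one of its ends, at C6, and a bare methylene at the other end, C3. The trimethylsilyl group stands on C7, the ring neighbour of C3, and the methyl group stands on C6, the ring neighbour of N5.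

Now the account of the bonds. C3-C6 breaks, and this opens the ring. No bond forms between atoms that were apart in the reactant, and the other three changes are changes of order in bonds already present. C3-C7 rises to a double bond. N5-C6 rises to a double bond. C7-N5 drops to a single bond.

The product is thus an open chain that runs from C3 through C7 and N5 to C6, and then on to the methyl group. Its two double bonds, C3-C7 and N5-C6, are joined by the single bond C7-N5. C3 has become a terminal methylene end. C7 keeps its trimethylsilyl group and stands between C3 and N5. C6 keeps its methyl group and its one hydrogen. No hydrogen moves from one atom to another in this step.

At B3LYP-D3(BJ)/def2-SVP in the gas phase: electronic energies, counted from the minimum at the reactant end of the path; a bond's progress is the share made of its change in Wiberg bond order between the path's two ends. The barrier comes to 37.3 kcal/mol, the reaction energy to -8.8 kcal/mol. The saddle point has C3-C6 at 2.14 Å (bond order 0.56). The 284 steps of its class, computed alike, have a median of 46% for how far the breaking bond has come at the saddle point, and eight of ten lie between 44% and 50%; here it is 44%: this step lies at the lower edge of that span, within a point of its end. These steps split at their median reaction energy, -6.2 kcal/mol: the more downhill half has its saddle points at a median of 45%, the other half at 47%: in this class the bonds have come less far at the saddle points of the more downhill steps; this step is of the more downhill half. Over 87 classes computed alike the classes' saddle points lie at a median of 27% in the most downhill third of the classes, by their median reaction energies (-107.9 kcal/mol to -31.5 kcal/mol), of 39% in the middle third and of 51% in the third at the uphill end (-9.5 kcal/mol to +39.7 kcal/mol); this step's class, at -6.2 kcal/mol, stands in the last third; for related steps textbooks know this direction, the more downhill the earlier the saddle point, as the Hammond postulate. Within 4 points of the median of this step's class: there lie eight of ten or more of its steps, and so much a next step of the class has to allow for; less far the more downhill that next step is.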